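How high is the barrier when `C=CC=C` adds to `C=CC(=O)OCC#N` by the exo path, and how high by the endo path?

Let us read the drawings closely. In the labelled diene, `[CH2:2]=[CH:7][CH:6]=[CH2:1]`, the two methylene ends are C1 and C2, and the inner carbons are C6 and C7. No group sits on any of these four atoms. In the second molecule, `N#CCOC(=O)[CH:8]=[CH2:4]`, the double bond lies between C8 and C4. C4 is a bare methylene end, and C8 carries the ester group. The cyano group stands at the end of the alcohol part of that ester, on the methylene carbon bound to the ester oxygen, and it sits on no reacting atom.

Now the fork. The same atoms react on both paths, and the paths go by the names exo and endo. C2-C4 forms and C1-C8 forms. C7-C6 rises to a double bond, while C2-C7, C6-C1 and C4-C8 drop to single bonds. At each transition state the reacting atoms form a ring of six atoms, and the diene part is s-cis. The exo path leads to `N#CCOC(=O)[C@@H:8]1[CH2:1][CH:6]=[CH:7][CH2:2][CH2:4]1` and the endo path to `N#CCOC(=O)[C@H:8]1[CH2:1][CH:6]=[CH:7][CH2:2][CH2:4]1`, two drawings that are mirror images; the configuration drawn at C8 is arbitrary, as each path gives both enantiomers.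

What might one say before any calculation? The forecaster expected that in the endo arrangement the carbonyl of the ester would overlap with the pi system growing at C6 and C7. The same arrangement should press the ester against the hydrogens on those two atoms. The forecaster reasoned that both effects would be small here, and it expected that they would nearly cancel. It expected that the two transition states would lie close together and that the two barriers would come out about the same.

What follows is electronic energy at ωB97M-V/def2-TZVP on geometries from B3LYP-D3(BJ)/def2-SVP in the gas phase wherever nothing else is named, with each barrier counted from the separated molecules. The blind forecast that the two barriers would come out about the same does not hold: the barrier in electronic energy above the separated molecules at ωB97M-V/def2-TZVP//B3LYP-D3(BJ)/def2-SVP in the gas phase on the endo path, 14.3 kcal/mol, is lower than that on the exo path, 15.8 kcal/mol. On the size of the gap, the blind forecast of 0.4 kcal/mol for the gap between the two barriers in electronic energy above the separated molecules at ωB97M-V/def2-TZVP//B3LYP-D3(BJ)/def2-SVP in the gas phase came out 1.1 kcal/mol too small. The barrier in electronic energy above the separated molecules at ωB97M-V/def2-TZVP//B3LYP-D3(BJ)/def2-SVP in the gas phase of the exo path lies 1.5 kcal/mol above that of the endo path, and the endo path is favoured over the exo path, of the paths computed.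

Next come the two products, each a six-membered ring. For this pair, the reaction energy in electronic energy between the separate, relaxed molecules of the two sides at ωB97M-V/def2-TZVP//B3LYP-D3(BJ)/def2-SVP in the gas phase on the endo path, -47.2 kcal/mol, and that on the exo path, -47.2 kcal/mol, are about the same.

And the transition states themselves? Bond orders are Wiberg bond orders in the IAO basis and charges are IAO charges, at B3LYP-D3(BJ)/def2-SVP. Looking at both structures, the transition state is early in both paths. C2-C4 forms at C4, the bare methylene end, and C1-C8 forms at C8, the carbon that carries the ester group. At the exo transition state, C1-C8 is less advanced than C2-C4. Turning to the endo path, C2-C4 is further along than C1-C8 at the endo transition state. The two paths are about the same in the mean share of their change in bond order that the two forming bonds have made, the charge on C2, the charge on C1, the charge on C4, the charge on C8 and the synchronicity, all at the transition state.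

One further comparison belongs beside the gap: the barrier in electronic energy above the separated molecules at B3LYP-D3(BJ)/def2-SVP in the gas phase on the endo path, 7.3 kcal/mol, is lower than that on the exo path, 9.0 kcal/mol.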